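`C1CC([C:6]([C:8]2=[C:4]([CH3:1])CCC2)=[O:5])C1>>C1CC(/[C:6](=[C:8]2\CCC[C:4]2=[CH2:1])[OH:5])C1`

`Fc1cccc([C:6]([C:8]2=[C:4]([CH3:1])CCC2)=[O:5])c1>>Fc1cccc(/[C:6](=[C:8]2\CCC[C:4]2=[CH2:1])[OH:5])c1`

As drawn, from left to right, either reaction is a [1,5] sigmatropic shift of hydrogen from a methyl group, cis to the carbonyl group, to the oxygen of an enone or enal, giving a dienol.

The single change between the two structures is the group on the carbonyl carbon C6: a cyclobutyl group in the cyclobutyl member, a 3-fluorophenyl group in the 3-fluorophenyl member. Everything else is drawn alike. Each starting material is a ketone, with C6 double-bonded to O5 and singly bonded to C8. C8 belongs to a five-membered carbon ring, and the ring double bond runs from C8 to C4, which carries the methyl carbon C1. In both members, H1-C1 breaks and H1-O5 forms, so H1 leaves the methyl carbon and ends up on the carbonyl oxygen. The bonds between them are redrawn in the same step: C1-C4 rises to a double bond, C8-C6 rises to a double bond, C4-C8 drops to a single bond and C6-O5 drops to a single bond. The changed group is bonded directly to C6, an atom of the reacting chain, and its own bond to C6 is drawn single on both sides. In the 3-fluorophenyl member, the fluorine stands on the ring carbon meta to the one bonded to C6. Each product is a dienol: O5 and H1 make a hydroxyl group on C6, C6 is double-bonded to the ring carbon C8, and the ring carbon C4 bears C1 as a methylene end. The five-membered ring stays closed, and the changed group stays on C6.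

Gaps of 1.0 kcal/mol or less are left uncalled; one set of geometries, from the gas phase, serves both media; a barrier means, for both members, the height above the reactant at its lowest located minimum; all barriers here are electronic energies from one level, B3LYP-D3(BJ)/def2-SVP.

In the gas phase, the cyclobutyl member has a barrier of 29.4 kcal/mol and the 3-fluorophenyl member one of 28.1 kcal/mol; between the two lies a gap of 1.3 kcal/mol, the 3-fluorophenyl member being the lower.

In a conductor-like polarizable continuum model of toluene the barrier is 30.1 kcal/mol for the cyclobutyl member and 28.8 kcal/mol for the 3-fluorophenyl member: the 3-fluorophenyl member has the lower barrier, by 1.3 kcal/mol.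

The cyclobutyl member's barrier moves by +0.7 kcal/mol from the gas phase to the conductor-like model of toluene, the 3-fluorophenyl member's by +0.7 kcal/mol: taken as the 3-fluorophenyl member's barrier less the cyclobutyl member's, the gap is -1.3 kcal/mol before the change and after, the same to the tenth.

For the 148 pairs counted in this class, which 120 reactions make up, a barrier's move has a median size of 0.6 kcal/mol, a gap's move one of 0.1 kcal/mol, and eight of ten gaps move by no more than 0.2 kcal/mol; 54 of the pairs have a gap that is called in the gas phase: in the conductor-like model of toluene the order is kept in 48 of these, turned round in none and too close to call in 6; this pair is among those counted.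

Turning to a further pair of the class, the gap in the conductor-like model of toluene is estimated as the gap in the gas phase, plus or minus 0.2 kcal/mol in eight cases of ten; a single barrier is another matter: its median move, 0.6 kcal/mol, is at least twice the gap's, 0.1 kcal/mol; none of these numbers says how accurate the continuum model is.

This pair's own move of the gap, 0.0 kcal/mol, lies within the 0.2 kcal/mol that covers eight cases of ten; and the order stands: the lower barrier is the 3-fluorophenyl member's in the gas phase and in the conductor-like model of toluene.

How often such an estimate holds was counted on some computed cases of the class; for further cases it may hold less often.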